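A student asks: "I keep finding several barriers for one step, so what is the barrier here, and which number do I quote?"

Let us look at the drawing before any number: `Br[Si:9]Br.C[SiH3:3]>>C[SiH2:3][SiH:9](Br)Br`. Si9 carries two bromine atoms and nothing else. Si3 carries a methyl group and three hydrogens, H3 among them. The bond Si3-H3 breaks, and the bonds Si9-Si3 and Si9-H3 form.

The step drawn here, read from left to right, is an insertion of a silylene into the Si-H bond of a hydrosilane. The silylene in this step bears a hetero atom on its silicon.

Before any calculation, a forecaster looked at these structures alone. The forecaster reasoned that the two bromines would stabilise the silylene by donating into the empty p orbital on Si9. It reasoned that this would make the silylene less electrophilic and would raise the insertion barrier. The forecaster judged the methyl group on Si3 to be a minor influence. The forecaster expected the saddle point to lie above the separated molecules.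

The forecaster also reasoned from the bonds that one silicon-hydrogen bond would be lost and that one silicon-hydrogen bond plus one silicon-silicon bond would be made. It thought that the net gain would be roughly a silicon-silicon bond minus the stabilisation that the silylene gives up. The forecaster expected the bromines to trim that gain, and it expected the step to release energy.

Now we need a common footing for the energies: the level is ωB97M-V/def2-TZVP//B3LYP-D3(BJ)/def2-SVP in the gas phase and the energies are given in electronic energy, unless something else is named; a barrier is counted from the separated molecules. Starting from there, the calculation arrives at a barrier in electronic energy above the separated molecules at ωB97M-V/def2-TZVP//B3LYP-D3(BJ)/def2-SVP in the gas phase that comes to 13.8 kcal/mol. The blind forecast of 12.0 kcal/mol for the barrier in electronic energy above the separated molecules at ωB97M-V/def2-TZVP//B3LYP-D3(BJ)/def2-SVP in the gas phase was 1.8 kcal/mol too low, which counts as a hit.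

Every number from here on belongs to that one saddle point, and your question comes down to the kind of energy. We take the kinds one at a time.

The zero-point term leaves us with a barrier in electronic energy with zero-point energy above the separated molecules at ωB97M-V/def2-TZVP//B3LYP-D3(BJ)/def2-SVP in the gas phase that comes to 14.1 kcal/mol. Going from electronic energy to electronic energy with zero-point energy at B3LYP-D3(BJ)/def2-SVP in the gas phase moves the barrier, counted from the separated molecules, by 0.3 kcal/mol, which counts as about the same.

The enthalpy of activation is the difference in enthalpy between the saddle point and the starting molecules, where enthalpy means electronic energy plus vibrational and thermal energy plus the pressure-volume term. On that footing the step shows a barrier in enthalpy above the separated molecules at ωB97M-V/def2-TZVP//B3LYP-D3(BJ)/def2-SVP in the gas phase that comes to 13.6 kcal/mol.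

Free energy is the next kind, and here the step has a barrier in free energy (harmonic, 1 atm) above the separated molecules at ωB97M-V/def2-TZVP//B3LYP-D3(BJ)/def2-SVP in the gas phase that comes to 24.6 kcal/mol. Going from electronic energy to free energy (harmonic, 1 atm) at B3LYP-D3(BJ)/def2-SVP in the gas phase raises the barrier, counted from the separated molecules, by 10.8 kcal/mol.

The treatment of the low modes is a further choice, and it brings a barrier in free energy (low modes after Grimme, 1 atm) above the separated molecules at ωB97M-V/def2-TZVP//B3LYP-D3(BJ)/def2-SVP in the gas phase that comes to 25.2 kcal/mol.

The standard state is the remaining choice, and the calculation holds a barrier in free energy (harmonic, 1 M) above the separated molecules at ωB97M-V/def2-TZVP//B3LYP-D3(BJ)/def2-SVP in the gas phase that comes to 22.7 kcal/mol and a barrier in free energy (low modes after Grimme, 1 M) above the separated molecules at ωB97M-V/def2-TZVP//B3LYP-D3(BJ)/def2-SVP in the gas phase that comes to 23.3 kcal/mol.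

So quote whichever kind you need, and name it beside the number. Now let us see where the step leads.

The path ends with a -26.4 kcal/mol reaction energy in electronic energy between the minima at the two ends of the path at B3LYP-D3(BJ)/def2-SVP in the gas phase. The same path shows a -28.2 kcal/mol reaction energy in electronic energy between the minima at the two ends of the path at ωB97M-V/def2-TZVP//B3LYP-D3(BJ)/def2-SVP in the gas phase. The step comes with a -32.6 kcal/mol reaction energy in electronic energy between the separate, relaxed molecules of the two sides at ωB97M-V/def2-TZVP//B3LYP-D3(BJ)/def2-SVP in the gas phase. The blind forecast of -28.0 kcal/mol for the reaction energy in electronic energy between the separate, relaxed molecules of the two sides at ωB97M-V/def2-TZVP//B3LYP-D3(BJ)/def2-SVP in the gas phase was 4.6 kcal/mol too high.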